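How much does the barrier of this step depend on the level of theory, once the structures are in hand?

Let us begin with the bonds, which can be read from the reaction as drawn: `CC(=O)[CH:3]=[N+:8]=[N-:5].CN(C)C(=O)[C:2]#[CH:7]>>CC(=O)[C@H:3]1[N:8]=[N:5][C:2](C(=O)N(C)C)=[CH:7]1`. C3-C7 forms and N5-C2 forms, and these two new bonds close the ring. C3-N8 drops to a single bond, and C7-C2 is a triple bond in the alkyne and a double bond in the ring. The step drawn here, read from left to right, is a 1,3-dipolar cycloaddition of a diazo compound to an alkyne. C3 carries the acetyl group, C2 carries the dimethylamide group, and in the product C3, N8, N5, C2 and C7 make up the ring. At the saddle point the reacting atoms form a ring of five atoms.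

That saddle point and the minima on both sides were optimised at B3LYP-D3(BJ)/def2-SVP, and each of the other levels is a single point on those structures. So what happens to the barrier when the level changes and the structures stay put? Which way does each level shift it, and by how much? And what becomes of the reaction energy?

Unless something else is named, barriers are counted from the separated molecules and given in electronic energy, in the gas phase, at B3LYP-D3(BJ)/def2-SVP.

Take the shifts one level at a time, and begin with a level that keeps the basis set of the geometry's own level. Set against B3LYP-D3(BJ)/def2-SVP, B3LYP/def2-SVP//B3LYP-D3(BJ)/def2-SVP raises the barrier, counted from the separated molecules, by 7.3 kcal/mol; both barriers are in electronic energy in the gas phase. Two levels then change the basis set alone. Set against B3LYP-D3(BJ)/def2-SVP, B3LYP-D3(BJ)/6-31G(d)//B3LYP-D3(BJ)/def2-SVP lowers the barrier, counted from the separated molecules, by 1.3 kcal/mol; both barriers are in electronic energy in the gas phase. Set against B3LYP-D3(BJ)/def2-SVP, B3LYP-D3(BJ)/def2-TZVP//B3LYP-D3(BJ)/def2-SVP raises the barrier, counted from the separated molecules, by 2.9 kcal/mol; both barriers are in electronic energy in the gas phase. Two levels remain, each with a functional of its own. Set against B3LYP-D3(BJ)/def2-SVP, M06-2X/def2-TZVP//B3LYP-D3(BJ)/def2-SVP raises the barrier, counted from the separated molecules, by 5.5 kcal/mol; both barriers are in electronic energy in the gas phase. Set against B3LYP-D3(BJ)/def2-SVP, ωB97X-D/def2-SVP//B3LYP-D3(BJ)/def2-SVP raises the barrier, counted from the separated molecules, by 2.9 kcal/mol; both barriers are in electronic energy in the gas phase.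

Only now come the barriers themselves, in that order of levels, with the geometry's own level at the head. Keeping the structures of the saddle point and of the minima on both sides as B3LYP-D3(BJ)/def2-SVP gave them, the barrier in electronic energy above the separated molecules in the gas phase is 10.7 kcal/mol at B3LYP-D3(BJ)/def2-SVP, 18.0 kcal/mol at B3LYP/def2-SVP, 9.4 kcal/mol at B3LYP-D3(BJ)/6-31G(d), 13.6 kcal/mol at B3LYP-D3(BJ)/def2-TZVP, 16.2 kcal/mol at M06-2X/def2-TZVP and 13.6 kcal/mol at ωB97X-D/def2-SVP.

Now the other end of the step, the ring as drawn set against the two separate molecules, in the same order of levels. The calculation assigns the step a -47.1 kcal/mol reaction energy in electronic energy between the separate, relaxed molecules of the two sides at B3LYP-D3(BJ)/def2-SVP in the gas phase. Next stands a -40.6 kcal/mol reaction energy in electronic energy between the separate, relaxed molecules of the two sides at B3LYP/def2-SVP//B3LYP-D3(BJ)/def2-SVP in the gas phase. Then comes a -49.8 kcal/mol reaction energy in electronic energy between the separate, relaxed molecules of the two sides at B3LYP-D3(BJ)/6-31G(d)//B3LYP-D3(BJ)/def2-SVP in the gas phase. The fourth entry is a -40.4 kcal/mol reaction energy in electronic energy between the separate, relaxed molecules of the two sides at B3LYP-D3(BJ)/def2-TZVP//B3LYP-D3(BJ)/def2-SVP in the gas phase. The fifth is a -43.8 kcal/mol reaction energy in electronic energy between the separate, relaxed molecules of the two sides at M06-2X/def2-TZVP//B3LYP-D3(BJ)/def2-SVP in the gas phase. The sixth is a -53.3 kcal/mol reaction energy in electronic energy between the separate, relaxed molecules of the two sides at ωB97X-D/def2-SVP//B3LYP-D3(BJ)/def2-SVP in the gas phase.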